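In `N#CC[N:6]=[N+:2]=[N-:5]` the azide nitrogen N6 carries a methylene group that bears a cyano group, N2 sits in the middle, and N5 is the open end. In `[CH:7]#[C:4]c1cccs1` the alkyne carbon C4 is attached to a thiophene ring, while C7 carries only a hydrogen.

Which bonds must change? N6-C4 forms and N5-C7 forms, giving the triazole `N#CC[n:6]1[n:2][n:5][cH:7][c:4]1-c1cccs1`. The reacting atoms form a ring of five atoms at the transition state. In the product the thiophene ring on C4 stands next to the cyanomethyl group on N6.

How high would the climb be, judged from the structures alone? The forecaster reasoned that the cyano-bearing group should tune the azide toward the thienyl alkyne, and that the thiophene could steady developing charge at C4. It reasoned that the two substituents would come close at the saddle point, which should cost some energy. An uncatalysed addition of this kind was expected to need real activation.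

How much energy would be released? The forecaster reasoned that two new sigma bonds and a stable ring should make the step strongly favourable. It thought that lost conjugation between alkyne and thiophene would trim this slightly.

A convention is needed before any value: barriers are counted from the separated molecules; unless something else is named they are given in electronic energy, in the gas phase, at ωB97M-V/def2-TZVP//B3LYP-D3(BJ)/def2-SVP.

For the saddle point, the calculation gives an 18.0 kcal/mol barrier in electronic energy above the separated molecules at ωB97M-V/def2-TZVP//B3LYP-D3(BJ)/def2-SVP in the gas phase. On the height of the climb: the blind forecast of 22.5 kcal/mol for the barrier in electronic energy above the separated molecules at ωB97M-V/def2-TZVP//B3LYP-D3(BJ)/def2-SVP in the gas phase was 4.5 kcal/mol too high.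

Across the step as a whole the result is a -73.8 kcal/mol reaction energy in electronic energy between the separate, relaxed molecules of the two sides at ωB97M-V/def2-TZVP//B3LYP-D3(BJ)/def2-SVP in the gas phase. The blind forecast of -60.0 kcal/mol for the reaction energy in electronic energy between the separate, relaxed molecules of the two sides at ωB97M-V/def2-TZVP//B3LYP-D3(BJ)/def2-SVP in the gas phase was 13.8 kcal/mol too high.

What do other levels make of the same geometries? With the saddle point and the minima on both sides kept as optimised at B3LYP-D3(BJ)/def2-SVP, the barrier in electronic energy above the separated molecules in the gas phase comes to 11.8 kcal/mol at B3LYP-D3(BJ)/def2-SVP, 18.4 kcal/mol at B3LYP/6-31G(d), 17.8 kcal/mol at M06-2X/6-311+G(d,p), 11.8 kcal/mol at PBE0-D3(BJ)/def2-SVP and 18.0 kcal/mol at ωB97M-V/def2-TZVP.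

Against the geometry's own level, going from B3LYP-D3(BJ)/def2-SVP to B3LYP/6-31G(d)//B3LYP-D3(BJ)/def2-SVP, in electronic energy in the gas phase, raises the barrier, counted from the separated molecules, by 6.6 kcal/mol. Likewise, going from B3LYP-D3(BJ)/def2-SVP to M06-2X/6-311+G(d,p)//B3LYP-D3(BJ)/def2-SVP, in electronic energy in the gas phase, raises the barrier, counted from the separated molecules, by 6.0 kcal/mol. Finally, going from B3LYP-D3(BJ)/def2-SVP to PBE0-D3(BJ)/def2-SVP//B3LYP-D3(BJ)/def2-SVP, in electronic energy in the gas phase, moves the barrier, counted from the separated molecules, by 0.0 kcal/mol, which counts as about the same.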